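Question: follow the addition of `[O-:8][N+:5]#[C:6]Cl` to `[CH2:7]=[CH:4]C(=O)OC(C)C` along its computed path and say where the transition state lies and what the barrier is.

Two bonds have to be made: C6-C7 forms and O8-C4 forms. No bond is broken outright. The labelled structures show what each atom is. In `Cl[C:6]#[N+:5][O-:8]`, C6 carries the chlorine and is triply bonded to N5, and N5 carries O8, with a formal positive charge on nitrogen and a formal negative charge on oxygen. In `CC(C)OC(=O)[CH:4]=[CH2:7]`, C7 is the methylene end of the alkene and C4 is the carbon that bears the isopropyl ester group. The product `CC(C)OC(=O)[C@H:4]1[O:8][N:5]=[C:6](Cl)[CH2:7]1` is a ring of five atoms as drawn, running through C4, O8, N5, C6 and C7. In that ring C6-N5 drops to a double bond and C7-C4 drops to a single bond. The chlorine stays on C6 and the ester group stays on C4. The whole change is written `Cl[C:6]#[N+:5][O-:8].CC(C)OC(=O)[CH:4]=[CH2:7]>>CC(C)OC(=O)[C@H:4]1[O:8][N:5]=[C:6](Cl)[CH2:7]1`.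

At the transition state the reacting atoms form a ring of five atoms, and in the calculation the ester carbonyl group is s-cis to the reacting C7-C4 double bond.

Three things are open. In how many stages does the path run? Where on it does the transition state lie? How high is the barrier?

One convention is needed for the bonds: by bond order is meant the Wiberg bond order in the IAO basis, by charge the IAO charge. On the number of stages, the path has a single stage.

A second convention is needed for the energies: what follows is electronic energy at B3LYP-D3(BJ)/def2-SVP in the gas phase wherever nothing else is named, with each barrier counted from the complex of the two partners.

Now walk the path from the reactant end, and look at the two gaps that must close, from C6 to C7 and from O8 to C4. 25% into the stretch of the path in which the bonds change, the electronic energy at B3LYP-D3(BJ)/def2-SVP in the gas phase stands at 8.5 kcal/mol above the complex of the two partners; C6-C7 is 2.27 Å long (bond order 0.24), O8-C4 is 2.49 Å long (0.14).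

How close is this point to the top? In the calculation the transition state lies at 26% of the stretch of the path in which the bonds change, and judged by how far the bond changes have come, the transition state is early.

The height of the top is the next thing to settle. The geometry level yields a barrier in electronic energy above the complex of the two partners at B3LYP-D3(BJ)/def2-SVP in the gas phase that comes to 8.5 kcal/mol. A single-point energy on the same geometry yields a barrier in electronic energy above the complex of the two partners at ωB97M-V/def2-TZVP//B3LYP-D3(BJ)/def2-SVP in the gas phase that comes to 10.8 kcal/mol.

How do the two new bonds progress past the top? For the carbon-carbon bond, C6-C7 is half changed at 42% of the stretch of the path in which the bonds change. For the carbon-oxygen bond, O8-C4 is half changed at 58% of that stretch.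

What remains is the product end of the stretch, where the same two distances and the energy are to be read once again. 99% into the stretch of the path in which the bonds change, the electronic energy at B3LYP-D3(BJ)/def2-SVP in the gas phase stands at 37.6 kcal/mol below the complex of the two partners; C6-C7 is 1.53 Å long (bond order 0.98), O8-C4 is 1.63 Å long (0.82).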